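The bond changes are read from `COC[C@@H:6]1[CH2:3][C:9](OC)=[N:8]1>>COC/[CH:6]=[N:8]/[C:9](OC)=[CH2:3]`: C3-C6 breaks, C3-C9 rises to a double bond, N8-C6 rises to a double bond, and C9-N8 drops to a single bond. No new connection between atoms forms anywhere in the molecule. The step drawn here, read from left to right, is a four-electron ring opening of a 1-azetine.

The drawn reactant is a four-membered ring holding one carbon-nitrogen double bond. Around that ring, C3 is a methylene carbon, C9 carries a methoxy group, N8 has no substituent, and C6 carries one hydrogen and a methoxymethyl group. C6 is a stereocentre in the reactant and ceases to be one in the product, `[CH2:3]=[C:9](/[N:8]=[CH:6]/COC)OC`, an open chain in which C3, C9, N8 and C6 are strung in a row with a double bond at each end. The methoxy oxygen therefore sits on a carbon of the ring double bond, while the ether oxygen of the other substituent is separated from C6 by a methylene group.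

Several questions follow from these drawings. How long is C3-C6 at the saddle point, and how far has its bond order travelled? Where do the other three ring bonds stand at that moment? Does the path pass through any intermediate? Which carbon of the breaking bond collects electron density? How high is the barrier, and where does the step end?

For the bonding analysis, bond orders are Wiberg bond orders in the IAO basis and charges are IAO charges, at B3LYP-D3(BJ)/def2-SVP. The optimised reactant has C3-C6 measuring 1.57 Å at the reactant end of the path. The saddle point shows C3-C6 measuring 2.17 Å at the transition state and C3-C6 with a bond order of 0.55. C3-C6 has covered 48% of the way to its product bond order. The remaining ring bonds appear as C3-C9 with a bond order of 1.29 and N8-C6 with a bond order of 1.32, alongside C9-N8 with a bond order of 1.45. This is a central transition state, and along the path the bonds change in one stage.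

The two carbons of the breaking bond can now be compared. The methylene carbon has -0.30 e on C3 at the reactant end of the path and -0.41 e on C3 at the transition state. The carbon bearing the methoxymethyl group has 0.01 e on C6 at the reactant end of the path and 0.06 e on C6 at the transition state.

The energy of the step comes next. For these energies, the level is ωB97M-V/def2-TZVP//B3LYP-D3(BJ)/def2-SVP in the gas phase and the energies are given in electronic energy, unless something else is named; a barrier is counted from the minimum at the reactant end of the path. The climb to the saddle point comes out as a 37.7 kcal/mol barrier in electronic energy above the minimum at the reactant end of the path at ωB97M-V/def2-TZVP//B3LYP-D3(BJ)/def2-SVP in the gas phase. A further question is how the barrier responds to a surrounding medium. Going from the gas phase to the SMD (solvation model based on density) continuum model of acetonitrile at B3LYP-D3(BJ)/def2-SVP, in electronic energy, raises the barrier, counted from the reactant at its lowest located minimum, by 1.3 kcal/mol. The open chain at the far end of the path is then reached with a reaction energy of 8.2 kcal/mol in electronic energy between the minima at the two ends of the path at ωB97M-V/def2-TZVP//B3LYP-D3(BJ)/def2-SVP in the gas phase.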